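I start with what is drawn. The bromo member is `Br[C:7]([CH:2]=[CH2:3])=[CH2:5].FC(F)[CH:4]=[O:6]>>FC(F)[C@@H:4]1[CH2:5][C:7](Br)=[CH:2][CH2:3][O:6]1`. The 4-fluorophenyl member uses `[CH2:3]=[CH:2][C:7](=[CH2:5])c1ccc(F)cc1` as its diene, and the aldehyde `[O:6]=[CH:4]C(F)F` stays the same. The group that varies sits on C7. C7 forms no new bond itself, but it stands next to C5, a reacting end of the diene. The other reacting end is C3, reached from C7 through C2. On the aldehyde, C4 carries the difluoromethyl group and bonds to O6. Two bonds form: C5-C4 and C3-O6. The ring that closes holds six atoms. In the product, C7-C2 rises to a double bond. C5-C7 drops to a single bond. C2-C3 drops to a single bond. C4-O6 drops to a single bond. I commit to this: the change sits next to a reacting atom.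

What would that group do? The forecaster reasoned that the difluoromethyl group would leave the aldehyde electron-poor. It reasoned that the barrier would then depend on how well the diene could donate. The 4-fluorophenyl group was thought to act as a mild donor. The bromine was expected to pull density away and leave the diene less nucleophilic. The forecaster expected the 4-fluorophenyl member to have the lower barrier. It expected a gap set by the electronic difference between an aryl group and a halogen.

In the calculation, the level is ωB97M-V/def2-TZVP//B3LYP-D3(BJ)/def2-SVP in the gas phase, the energies are given in electronic energy and a barrier is counted from the separated molecules, unless something else is named. On the direction of the change, the blind forecast that the 4-fluorophenyl member would have the lower barrier holds: the barrier in electronic energy above the separated molecules at ωB97M-V/def2-TZVP//B3LYP-D3(BJ)/def2-SVP in the gas phase for the 4-fluorophenyl member, 16.9 kcal/mol, is lower than that for the bromo member, 19.0 kcal/mol. The blind forecast of 2.5 kcal/mol for the gap by which the 4-fluorophenyl member would lie below the other, both barriers taken in electronic energy above the separated molecules at ωB97M-V/def2-TZVP//B3LYP-D3(BJ)/def2-SVP in the gas phase, came out 0.4 kcal/mol too large, which counts as a hit. Stated from one member to the other, the barrier in electronic energy above the separated molecules at ωB97M-V/def2-TZVP//B3LYP-D3(BJ)/def2-SVP in the gas phase of the 4-fluorophenyl member lies 2.1 kcal/mol below that of the bromo member.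

Now I look inside each transition state. Bond orders are Wiberg bond orders in the IAO basis, at B3LYP-D3(BJ)/def2-SVP. The group stands on C7, and C7 is bonded to C5. I take C5-C4 and then C3-O6, one member at a time. I begin with the bromo member: at the transition state of the bromo member, C3-O6 is less advanced than C5-C4. I ask the same of the other member. At the transition state of the 4-fluorophenyl member, C5-C4 is further along than C3-O6. Next I compare how far the bonds have come. The two members are about the same in the mean share of their change in bond order that the two forming bonds have made, the share of its change in bond order that C5-C4 has made and the share of its change in bond order that C3-O6 has made, all at the transition state.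

Where on the path do these saddle points stand? The transition state is early in both members. How evenly do the two new bonds form? The synchronicity at the transition state of the bromo member, 0.79, is larger than that at the transition state of the 4-fluorophenyl member, 0.72.

Where does the step end? Each member closes its ring. The reaction energy in electronic energy between the separate, relaxed molecules of the two sides at ωB97M-V/def2-TZVP//B3LYP-D3(BJ)/def2-SVP in the gas phase for the bromo member, -34.7 kcal/mol, and that for the 4-fluorophenyl member, -35.4 kcal/mol, are about the same.

One check remains, at the level of the geometry itself. The barrier in electronic energy above the separated molecules at B3LYP-D3(BJ)/def2-SVP in the gas phase for the bromo member, 12.9 kcal/mol, is higher than that for the 4-fluorophenyl member, 10.1 kcal/mol.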